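Each carbon of the triple bond on the left carries one hydrogen; the boron of the other molecule sits between two oxygens of a five-membered ring and carries one hydrogen too: `[CH:9]#[CH:3].C1CO[BH:7]O1>>C1CO[B:7]([CH:9]=[CH2:3])O1`. As drawn, from left to right, this step is a hydroboration of an alkyne by a free monomeric borane, boron and hydrogen adding to one side over four centres. On the left stand ethyne, with C9 and C3 as its two carbons, and the cyclic borane, whose ring is completed by two methylene carbons and whose hydrogen on B7 is H7. On the right stands one molecule, that ring with an ethenyl group on B7. C9-B7 is a new bond, and C3-H7 is a new bond. B7-H7 is gone: H7 passes from boron to C3. C9-C3 is drawn triple on the left and double on the right. In the product, C9 bears B7 and one hydrogen, and C3 is a methylene end with the former H7 and its own hydrogen. One set of geometries, optimised at B3LYP-D3(BJ)/def2-SVP, serves both levels; a reaction energy is the difference between the separate, relaxed molecules of the two sides; all energies are electronic energies in the gas phase. From B3LYP-D3(BJ)/def2-SVP to B3LYP-D3(BJ)/def2-TZVP this step's reaction energy goes from -54.8 kcal/mol to -50.3 kcal/mol, a shift of +4.5 kcal/mol. Within the class, over 104 counted steps, shifts run from +4.0 kcal/mol to +5.3 kcal/mol in eight cases of ten, with a median of +4.4 kcal/mol; among those counted, this step lies inside that span. With a further step of this class in hand, the estimate of the reaction energy at B3LYP-D3(BJ)/def2-TZVP is the value at B3LYP-D3(BJ)/def2-SVP plus 4.4 kcal/mol, with a margin of 0.9 kcal/mol, as far as that span reaches from the median; such a margin covers the move from one level to the other and says nothing of the error left at the second. On this step: -54.8 kcal/mol plus 4.4 kcal/mol gives -50.4 kcal/mol; at B3LYP-D3(BJ)/def2-TZVP the calculation gives -50.3 kcal/mol, 0.1 kcal/mol away, inside the margin.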